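Which bonds have to be made and which broken in `C[C:7]#[N+:6][N-:1]/[C:4](C)=[N:2]/c1ccco1>>C[c:7]1[n:6][n:1][c:4](C)[n:2]1-c1ccco1`? The one bond drawn as new is C7-N2, and no bond is drawn as breaking. The step drawn here, read from left to right, is a ring closure of an N-imidoyl nitrile imine to a 4H-1,2,4-triazole.

What sits on the reacting atoms? C7 carries a methyl group and ends the triple bond to N6, while N2 carries the furan ring and is double-bonded to C4, which holds the second methyl group. Joining C7 to N2 closes the chain C7, N6, N1, C4, N2 into a five-membered ring. In the drawn structures C4-N2 drops to a single bond, N1-C4 rises to a double bond, and C7-N6 ends as a double bond.

The bond orders are of Wiberg's kind, in the IAO basis and the charges are IAO charges, at B3LYP-D3(BJ)/def2-SVP. What has to be known next is the state of the new bond at the saddle point. How far apart are its two atoms there? The optimised structure has C7-N2 at 2.45 Å at the transition state, against C7-N2 at 1.39 Å at the product end of the path. How much bonding exists between them at that point? The saddle point has C7-N2 with a bond order of 0.17 at the transition state, and C7-N2 has covered 11% of the way to its product bond order. And what of the bonds along the chain? There the calculation finds C7-N6 with a bond order of 2.28, N1-C4 with a bond order of 1.22 and C4-N2 with a bond order of 1.56.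

Do the two ends of the new bond change their charges on the way to the saddle point? One end has 0.09 e on C7 at the reactant end of the path and 0.16 e on C7 at the transition state. The other end has -0.37 e on N2 at the reactant end of the path and -0.35 e on N2 at the transition state.

Where does this saddle point lie between the two ends of the path, and does anything interrupt that path? The transition state is early, and the path runs in one stage.

Two questions remain: how high is the climb, and where does the step end? What follows is free energy (harmonic, 1 M) at ωB97M-V/def2-TZVP on geometries from B3LYP-D3(BJ)/def2-SVP in the gas phase wherever nothing else is named, with each barrier counted from the minimum at the reactant end of the path. For the climb, the computed path has a 4.5 kcal/mol barrier in free energy (harmonic, 1 M) above the minimum at the reactant end of the path at ωB97M-V/def2-TZVP//B3LYP-D3(BJ)/def2-SVP in the gas phase. The step ends, in the calculation, with a reaction energy of -52.5 kcal/mol in free energy (harmonic, 1 M) between the minima at the two ends of the path at ωB97M-V/def2-TZVP//B3LYP-D3(BJ)/def2-SVP in the gas phase.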